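Can you take me through this reaction along its path: `C[C@H:2]1[CH:8]=[C:9](c2ccc(Cl)cc2)[CH2:5][S:7]1(=O)=O>>C/[CH:2]=[CH:8]\[C:9](c1ccc(Cl)cc1)=[CH2:5].O=[S:7]=O`?

Gladly, and let us start with the bonds that must change. C2-S7 breaks and C5-S7 breaks: these are the two bonds that hold S7 in the ring, and S7 leaves with its two oxygens and nothing else. C2-C8 rises to a double bond. C9-C5 rises to a double bond. C8-C9 drops to a single bond. Notice that no new link between atoms is drawn on the right-hand side; the four carbons C2, C8, C9 and C5 stay joined in that order, and only the kind of bond between them changes. Now read the substituents off the left-hand structure. The ring has five members, S7 and those four carbons. C2 carries a methyl group, C9 carries the chlorophenyl group, and C5 is a methylene. On the right, the methyl group stands at one end of the diene, the chlorophenyl group stays on C9, and C5 is the methylene end.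

The step drawn here, read from left to right, is a cheletropic loss of sulfur dioxide from a 3-sulfolene to a diene.

With the drawing in hand, we can put the open matters as questions. How high is the barrier on this path? Where along the path does the transition state lie? Do the two bonds to S7 change together or one after the other? And is there any stop on the way?

Two conventions come here, so that the numbers mean something to you. Barriers are counted from the minimum at the reactant end of the path; unless something else is named they are given in electronic energy, in the gas phase, at B3LYP-D3(BJ)/def2-SVP. Bond orders are Wiberg bond orders in the IAO basis and charges are IAO charges.

Now we walk along the path from the ring end, and the thing to watch is S7 with its two distances, one to C2 and one to C5. On the climb, at 25% of the stretch of the path in which the bonds change the electronic energy at B3LYP-D3(BJ)/def2-SVP in the gas phase is 16.1 kcal/mol above the minimum at the reactant end of the path, with C2-S7 at 2.19 Å (bond order 0.51), C5-S7 at 1.92 Å (0.67).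

Next, look for the highest point of the path, the place where the energy stops climbing. The transition state comes at 53% of the stretch of the path in which the bonds change, and judged by how far the bond changes have come, the transition state is central. The climb up to it comes out as a 23.4 kcal/mol barrier in electronic energy above the minimum at the reactant end of the path at B3LYP-D3(BJ)/def2-SVP in the gas phase. Beside it stands a 37.6 kcal/mol barrier in electronic energy above the minimum at the reactant end of the path at ωB97M-V/def2-TZVP//B3LYP-D3(BJ)/def2-SVP in the gas phase.

Now to the two bonds on S7, which are the heart of your question. C2-S7 is further along than C5-S7 at the transition state. Taking each bond on its own, C2-S7 is half changed at 41% of the stretch of the path in which the bonds change, and C5-S7 is half changed at 56% of that stretch. As for stops on the way, the path has a single stage.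

Stay with S7 past the top, and look again at its distances to C2 and C5. Beyond the transition state, at 76% of the stretch of the path in which the bonds change the electronic energy at B3LYP-D3(BJ)/def2-SVP in the gas phase is 18.2 kcal/mol above the minimum at the reactant end of the path, with C2-S7 at 2.75 Å (bond order 0.08), C5-S7 at 2.45 Å (0.19).

At 76% of that stretch the path is not yet at its end: the energy there lies 14.0 kcal/mol above the minimum at the product end of the path. The calculation gives a 4.2 kcal/mol reaction energy in electronic energy between the minima at the two ends of the path at B3LYP-D3(BJ)/def2-SVP in the gas phase. B3LYP-D3(BJ)/def2-SVP puts this step's reaction energy too low: on the same geometries ωB97M-V/def2-TZVP gives +15.4 kcal/mol.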